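The diene `C[C:6]1=[CH:8][CH:7]=[CH:2]C1` is a five-membered ring in which C6, C8, C7 and C2 carry the two conjugated double bonds. C6 bears a methyl group, and C2 carries only hydrogen. A ring methylene joins these two termini. The partner `C[N:1]=[O:4]` holds a nitrogen-oxygen double bond, with a methyl group on N1. In the product `C[N:1]1[O:4][C@H:2]2[CH:7]=[CH:8][C@:6]1(C)C2` two new bonds appear: C6-N1 forms and C2-O4 forms. C6-C8 drops to a single bond, C7-C2 drops to a single bond, C8-C7 rises to a double bond, and N1-O4 drops to a single bond. At the transition state the reacting atoms make a ring of six, in the exo arrangement.

The forecaster reasoned that the ring locks the diene in its reactive shape, so that no conformational price would be paid. It reasoned that the nitroso group has a weak pi bond and should be an eager acceptor toward an alkyl-substituted diene. A low barrier was therefore expected. For the reaction energy, the forecaster argued that two pi bonds would be traded for two strong sigma bonds. It thought that the loss of diene conjugation should be outweighed by this, and a strongly negative value was expected.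

One convention applies to the energies: what follows is electronic energy at ωB97M-V/def2-TZVP on geometries from B3LYP-D3(BJ)/def2-SVP in the gas phase wherever nothing else is named, with each barrier counted from the separated molecules. The saddle point stands at a barrier in electronic energy above the separated molecules at ωB97M-V/def2-TZVP//B3LYP-D3(BJ)/def2-SVP in the gas phase that comes to 21.6 kcal/mol. On the height of this step, the blind forecast of 10.0 kcal/mol for the barrier in electronic energy above the separated molecules at ωB97M-V/def2-TZVP//B3LYP-D3(BJ)/def2-SVP in the gas phase was 11.6 kcal/mol too low. The two sides of the equation are separated by a reaction energy of -19.8 kcal/mol in electronic energy between the separate, relaxed molecules of the two sides at ωB97M-V/def2-TZVP//B3LYP-D3(BJ)/def2-SVP in the gas phase. The blind forecast of -27.0 kcal/mol for the reaction energy in electronic energy between the separate, relaxed molecules of the two sides at ωB97M-V/def2-TZVP//B3LYP-D3(BJ)/def2-SVP in the gas phase was 7.2 kcal/mol too low.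

The same saddle point carries other numbers once the kind of energy changes. With vibrations included, going from electronic energy to electronic energy with zero-point energy at B3LYP-D3(BJ)/def2-SVP in the gas phase raises the barrier, counted from the separated molecules, by 2.3 kcal/mol. For the thermal step, going from electronic energy to enthalpy at B3LYP-D3(BJ)/def2-SVP in the gas phase raises the barrier, counted from the separated molecules, by 1.2 kcal/mol. The free energy of activation is the difference in Gibbs energy between the transition state and the reactants, combining enthalpy with the entropy term at the chosen temperature and standard state. In its harmonic form the calculation yields a barrier in free energy (harmonic, 1 atm) above the separated molecules at ωB97M-V/def2-TZVP//B3LYP-D3(BJ)/def2-SVP in the gas phase that comes to 36.9 kcal/mol. Treating the low modes separately leads to a barrier in free energy (low modes after Grimme, 1 atm) above the separated molecules at ωB97M-V/def2-TZVP//B3LYP-D3(BJ)/def2-SVP in the gas phase that comes to 37.0 kcal/mol.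

The level of theory can be varied as well: on the geometries optimised at B3LYP-D3(BJ)/def2-SVP, the saddle point's and those of the minima on both sides, the barrier in electronic energy above the separated molecules in the gas phase comes to 13.1 kcal/mol at B3LYP-D3(BJ)/def2-SVP, 20.1 kcal/mol at ωB97X-D/6-311+G(d,p), 22.3 kcal/mol at ωB97X-D/def2-TZVP and 21.6 kcal/mol at ωB97M-V/def2-TZVP. Changing the standard state closes the series of free energies with a barrier in free energy (low modes after Grimme, 1 M) above the separated molecules at ωB97M-V/def2-TZVP//B3LYP-D3(BJ)/def2-SVP in the gas phase that comes to 35.1 kcal/mol.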